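The diene `[CH2:5]=[CH:3][C:4](=[CH2:2])C(F)(F)F` carries a trifluoromethyl group on C4, one of its two inner carbons. C4 is double-bonded to the methylene end C2 and single-bonded to C3, which in turn is double-bonded to the other methylene end, C5. The partner `[CH2:9]=[CH:8][N+](=O)[O-]` has a nitro group on C8, and C8 is double-bonded to the unsubstituted methylene carbon C9.

Which bonds must change to reach `O=[N+]([O-])[C@@H]1CCC=C(C(F)(F)F)C1`? The labelled reaction `FC(F)(F)[C:4]([CH:3]=[CH2:5])=[CH2:2].O=[N+]([O-])[CH:8]=[CH2:9]>>O=[N+]([O-])[C@H:8]1[CH2:2][C:4](C(F)(F)F)=[CH:3][CH2:5][CH2:9]1` gives the answer. C5-C9 forms and C2-C8 forms, so a carbocycle closes. C5-C3, C4-C2 and C9-C8 each drop to a single bond, and C3-C4 rises to a double bond. In the product the nitro-bearing C8 is joined to C2, the neighbour of the carbon that holds the trifluoromethyl group.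

What does the saddle point look like? The reacting atoms form a ring of six atoms there, and the arrangement is exo. This structure, and the minima on both sides of it, were optimised at B3LYP-D3(BJ)/def2-SVP in the gas phase. Every other level named below is a single point on those same structures.

How high is the barrier, and how does its value depend on the level at which it is evaluated? A convention comes before any value: energies are given in electronic energy at B3LYP-D3(BJ)/def2-SVP in the gas phase, unless something else is named, and a barrier is counted from the separated molecules.

What part of the barrier at the geometry's own level belongs to the dispersion term? The calculation finds that at B3LYP-D3(BJ)/def2-SVP, in electronic energy, the D3(BJ) dispersion term lowers the barrier, counted from the separated molecules, by 8.5 kcal/mol.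

What does the change to another functional in the same basis set do? Here, in electronic energy in the gas phase, the change from B3LYP-D3(BJ)/def2-SVP to ωB97X-D/def2-SVP//B3LYP-D3(BJ)/def2-SVP raises the barrier, counted from the separated molecules, by 4.1 kcal/mol.

What does the change to a level that differs in both functional and basis set do? In that case, in electronic energy in the gas phase, the change from B3LYP-D3(BJ)/def2-SVP to ωB97M-V/def2-TZVP//B3LYP-D3(BJ)/def2-SVP raises the barrier, counted from the separated molecules, by 6.9 kcal/mol.

With the shifts told, what are the barriers themselves? The geometry's own level yields a 7.5 kcal/mol barrier in electronic energy above the separated molecules at B3LYP-D3(BJ)/def2-SVP in the gas phase. Leaving the dispersion term out leads to a 16.0 kcal/mol barrier in electronic energy above the separated molecules at B3LYP/def2-SVP//B3LYP-D3(BJ)/def2-SVP in the gas phase. The single point with the second functional comes to an 11.6 kcal/mol barrier in electronic energy above the separated molecules at ωB97X-D/def2-SVP//B3LYP-D3(BJ)/def2-SVP in the gas phase. For the remaining level the computed value is a 14.4 kcal/mol barrier in electronic energy above the separated molecules at ωB97M-V/def2-TZVP//B3LYP-D3(BJ)/def2-SVP in the gas phase.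

What is the energy of the closed ring relative to the two starting molecules? The optimisation level has a reaction energy of -54.1 kcal/mol in electronic energy between the separate, relaxed molecules of the two sides at B3LYP-D3(BJ)/def2-SVP in the gas phase. Its counterpart free of the dispersion term has a reaction energy of -46.9 kcal/mol in electronic energy between the separate, relaxed molecules of the two sides at B3LYP/def2-SVP//B3LYP-D3(BJ)/def2-SVP in the gas phase. Next stands a reaction energy of -61.6 kcal/mol in electronic energy between the separate, relaxed molecules of the two sides at ωB97X-D/def2-SVP//B3LYP-D3(BJ)/def2-SVP in the gas phase. The series closes with a reaction energy of -53.4 kcal/mol in electronic energy between the separate, relaxed molecules of the two sides at ωB97M-V/def2-TZVP//B3LYP-D3(BJ)/def2-SVP in the gas phase.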